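Which bonds have to be made and broken in `C[Si](C)(C)[C@H:3]1[C:1](=O)[CH:5]=[C:4]1c1ncco1>>C[Si](C)(C)/[CH:3]=[C:4](\c1ncco1)[CH:5]=[C:1]=O`?

The step drawn here, read from left to right, is an electrocyclic ring opening of a cyclobutenone to a vinylketene.

One bond has to break, C1-C3, and three further bonds change their order among the same four carbon atoms. Every bond that gains order in the product runs between atoms that are already bonded in the reactant, so the list of bonds to make holds no new pair of atoms.

Take the reactant atom by atom. Its ring holds four carbon atoms, joined in the sequence C1, C3, C4, C5 and back to C1. C1 is the carbonyl carbon, with a double bond to oxygen and single bonds to C3 and C5. C3 is the stereocentre of the ring: beside its two ring bonds it bears one hydrogen and a trimethylsilyl group. C5 bears one hydrogen and is double-bonded to C4. C4 carries an oxazole ring, attached through the ring carbon that lies between its nitrogen and its oxygen. The carbon-oxygen double bond on C1 stays as drawn, and so do the bonds of the oxazole ring and of the trimethylsilyl group.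

Now the changes. C1-C3 breaks, and the four-membered ring opens there. C1-C5 rises to a double bond. C4-C3 rises to a double bond. C5-C4 drops to a single bond.

What is new in the open-chain product is the cumulated unit of oxygen, C1 and C5, and a C3 that has ceased to be a stereocentre, with the trimethylsilyl group and the oxazole ring drawn on the same side of C4-C3.

B3LYP-D3(BJ)/def2-SVP, gas phase, for energies, geometries and harmonic frequencies alike; in this class one molecule passes through the saddle point, and both barriers count from the reactant at its lowest located minimum. Zero-point energy is what a molecule's vibrations keep at absolute zero; a barrier takes in its change from starting point to saddle point. The barrier goes from 24.9 kcal/mol in electronic energy to 23.3 kcal/mol with zero-point energy: by -1.6 kcal/mol. Four in five of 606 counted reactions of the class show a correction from -1.9 kcal/mol to -1.5 kcal/mol, median -1.7 kcal/mol. Among these reactions a correction of -1.7 kcal/mol brought the electronic barrier to the one with zero-point energy, within a margin of 0.2 kcal/mol, in at least four cases in five. What the median correction gives here, 23.2 kcal/mol, misses the computed 23.3 kcal/mol by 0.1 kcal/mol: inside the margin.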